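`C/[CH:1]=[CH:9]/[CH:7]=[CH2:6].CO/[CH:2]=[CH:3]/C#N`

One group changes: the methyl group on C1 of `C=C/C=C/C` is replaced by a nitro group in `C=C/C=C/[N+](=O)[O-]`, and the partner `CO/[CH:2]=[CH:3]/C#N` stays the same. The nitro group brings a formal plus charge on nitrogen and a formal minus charge on one oxygen; the methyl group carries neither. The methoxy group on C2 and the cyano group on C3 are common to both reactions.

The methyl reaction is drawn as `C/[CH:1]=[CH:9]/[CH:7]=[CH2:6].CO/[CH:2]=[CH:3]/C#N>>CO[C@@H:2]1[C@@H:1](C)[CH:9]=[CH:7][CH2:6][C@H:3]1C#N`, and the nitro reaction has the same labels. C1-C2 forms and C6-C3 forms, closing a six-membered ring. In the same step C9-C1 drops to a single bond, C6-C7 drops to a single bond, C3-C2 drops to a single bond, and C7-C9 rises to a double bond. The group that was changed therefore sits directly on an atom that gains a bond.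

What does the swap do to the barrier? Does it touch the two new bonds alike, or does the one at C1 stand apart? And how does the charge on the four carbons that pick up new bonds respond?

Throughout, energies are given in electronic energy at ωB97M-V/def2-TZVP//B3LYP-D3(BJ)/def2-SVP in the gas phase, unless something else is named, and a barrier is counted from the separated molecules. The members are compared by their endo transition states, and the exo ones are left out. From the methyl member to the nitro member the barrier in electronic energy above the separated molecules at ωB97M-V/def2-TZVP//B3LYP-D3(BJ)/def2-SVP in the gas phase goes down by 4.5 kcal/mol, from 27.0 kcal/mol to 22.5 kcal/mol.

Now to the transition state of each member, where the bond orders are of Wiberg's kind, in the IAO basis and the charges are IAO charges, at B3LYP-D3(BJ)/def2-SVP. The group stands on C1. How does C1-C2 compare with C6-C3? C1-C2 and C6-C3 are about equally far along at the transition state of the methyl member, and at the transition state of the nitro member, C1-C2 is less advanced than C6-C3. How evenly do the two bonds change? The synchronicity at the transition state of the methyl member, 0.99, is larger than that at the transition state of the nitro member, 0.71. And how far have they come overall? The mean share of their change in bond order that the two forming bonds have made at the transition state of the methyl member, 39%, and that at the transition state of the nitro member, 38%, are about the same, and the transition state is early in both members.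

Charge comes next, beginning with the atom that carries the group. The charge on C1 at the transition state of the methyl member, -0.11 e, is more positive than that at the transition state of the nitro member, -0.16 e. The two atoms of the other new bond come next: the charge on C6 at the transition state of the nitro member, -0.21 e, is more positive than that at the transition state of the methyl member, -0.24 e, and the charge on C3 at the transition state of the methyl member, -0.24 e, is more negative than that at the transition state of the nitro member, -0.20 e.

Where does each reaction end? The reaction energy in electronic energy between the separate, relaxed molecules of the two sides at ωB97M-V/def2-TZVP//B3LYP-D3(BJ)/def2-SVP in the gas phase for the methyl member, -40.1 kcal/mol, and that for the nitro member, -40.8 kcal/mol, are about the same.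

That leaves C2, the partner atom with the methoxy group on it. The charge on C2 at the transition state of the methyl member, 0.08 e, is more negative than that at the transition state of the nitro member, 0.12 e. Does the charge on C2 at the transition state go along with the barrier in this pair?

In this pair the lower barrier in electronic energy above the separated molecules at ωB97M-V/def2-TZVP//B3LYP-D3(BJ)/def2-SVP in the gas phase goes with the more positive charge on C2 at the transition state.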